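In `N#C[c:6]1[cH:7][cH:3]o[cH:5]1.c1coc([CH:1]=[S:2])n1>>N#C[C:6]1=[CH:7][C@@H:3]2O[C@H:5]1[S:2][C@@H:1]2c1ncco1` the cyano group stands on C6, directly beside C5, and the oxazole ring stands on C1, the carbon of the carbon-sulfur double bond. As drawn, from left to right, this step is a hetero-Diels-Alder reaction of a diene with a thiocarbonyl compound. C3 and C5 are the two ring carbons bonded to the furan oxygen, and these two carbons are the ones that take up the thiocarbonyl group. Two bonds form: C3-C1 closes on one side and C5-S2 closes on the other. C1-S2 drops to a single bond. C7-C6 rises to a double bond, while C3-C7 and C6-C5 drop to single bonds. The oxygen then bridges C3 and C5 in the product. At the saddle point the reacting atoms make a ring of six atoms, in the endo shape.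

Planning this reaction, I want to know one thing: how high is the climb? Is that answer fixed, or does it depend on where the count starts and on which method does the counting?

Before any energy, I fix the setting, unless another is named: electronic energy, ωB97M-V/def2-TZVP//B3LYP-D3(BJ)/def2-SVP, the gas phase, with a barrier measured from the separated molecules. The calculation gives the step a barrier of 8.6 kcal/mol in electronic energy above the separated molecules at ωB97M-V/def2-TZVP//B3LYP-D3(BJ)/def2-SVP in the gas phase. I mix two separate molecules in a flask, but those molecules also meet in a complex at the reactant end of the path. Started there, the same saddle point carries a barrier of 15.2 kcal/mol in electronic energy above the complex of the two partners at ωB97M-V/def2-TZVP//B3LYP-D3(BJ)/def2-SVP in the gas phase. The gap between the two zeros can also be read at the level of the geometries. Counted from the complex of the two partners the barrier in electronic energy at B3LYP-D3(BJ)/def2-SVP in the gas phase is 8.8 kcal/mol higher than counted from the separated molecules. The depth of the complex is no sharp number here: in a double-zeta basis close partners borrow each other's basis functions, and that lowers both the complex and the transition state by a few kcal/mol against the separated molecules.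

Now keep the structures and change the method. How far does the answer move? One set of structures, the saddle point and the minima on both sides as optimised at B3LYP-D3(BJ)/def2-SVP, gives a barrier in electronic energy above the separated molecules in the gas phase of 6.9 kcal/mol at B3LYP-D3(BJ)/def2-SVP, 9.8 kcal/mol at B3LYP-D3(BJ)/def2-TZVP, 10.2 kcal/mol at ωB97X-D/6-311+G(d,p) and 8.6 kcal/mol at ωB97M-V/def2-TZVP. Set against the geometry's own level, going from B3LYP-D3(BJ)/def2-SVP to B3LYP-D3(BJ)/def2-TZVP//B3LYP-D3(BJ)/def2-SVP, in electronic energy in the gas phase, raises the barrier, counted from the separated molecules, by 2.9 kcal/mol. Likewise, going from B3LYP-D3(BJ)/def2-SVP to ωB97X-D/6-311+G(d,p)//B3LYP-D3(BJ)/def2-SVP, in electronic energy in the gas phase, raises the barrier, counted from the separated molecules, by 3.3 kcal/mol.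

Where does the step lead once the bridged product is reached? The step comes with a reaction energy of 0.9 kcal/mol in electronic energy between the minima at the two ends of the path at B3LYP-D3(BJ)/def2-SVP in the gas phase. It also comes with a reaction energy of -6.9 kcal/mol in electronic energy between the minima at the two ends of the path at ωB97M-V/def2-TZVP//B3LYP-D3(BJ)/def2-SVP in the gas phase.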